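`COc1ccc(-[n:3]2[n:1][c:2](C)[o:8][c:5]2=O)cc1>>COc1ccc([N-:3][N+:1]#[C:2]C)cc1.O=[C:5]=[O:8]`

`C[Si](C)(C)C[n:3]1[n:1][c:2](C)[o:8][c:5]1=O>>C[Si](C)(C)C[N-:3][N+:1]#[C:2]C.O=[C:5]=[O:8]`

Taken from left to right as drawn, the one reaction is a loss of carbon dioxide from a 1,3,4-oxadiazol-2(3H)-one to a nitrile imine and so is the other.

One thing differs between the two structures: the group on N3. In the 4-methoxyphenyl member that group is a 4-methoxyphenyl ring, joined to N3 through a ring carbon, with the methoxy group on the opposite ring carbon. In the (trimethylsilyl)methyl member it is a (trimethylsilyl)methyl group, joined to N3 through a methylene carbon that carries the silicon.

Left-hand side, for both members: one neutral molecule built on a five-membered ring. Going round that ring from N3, the atoms are N1, C2, O8 and C5, and C5 closes back onto N3 and carries a carbonyl oxygen. Right-hand side: two molecules, carbon dioxide and the nitrile imine. Carbon dioxide has C5 and O8 in it, along with the carbonyl oxygen. The nitrile imine is an open chain of N3, N1 and C2, with a negative formal charge on N3 and a positive one on N1.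

Two bonds break: C2-O8 and N3-C5. No pair of atoms is bonded on the right-hand side that was unbonded on the left-hand side. C2-N1 is double in the ring and triple in the nitrile imine. C5-O8 is single in the ring and double in carbon dioxide.

N3 is itself an atom that loses a bond, and the changed group sits directly on it on both sides: on the ring nitrogen bonded to C5 on the left-hand side, on the negatively charged chain end on the right-hand side.

The reaction energies compared come from the single level B3LYP-D3(BJ)/def2-SVP, for the gas phase; lower means more negative or less positive, and a lower member is named only where the two differ by more than 1.0 kcal/mol; right-hand side less left-hand side, taken between the separate, relaxed molecules of the two sides: that is either member's reaction energy; neither kind of energy has structures of its own: structures and harmonic frequencies are those of B3LYP-D3(BJ)/def2-SVP; free energy is meant at 298.15 K, with each molecule as an ideal gas at 1 atm; one molecule ends as two in both reactions: translation and rotation are gained at the cost of vibration, a gain of entropy that the free energy counts and the electronic energy does not.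

The reaction energies in electronic energy are 45.3 kcal/mol (the 4-methoxyphenyl member) and 50.4 kcal/mol (the (trimethylsilyl)methyl member), so that the 4-methoxyphenyl member lies 5.1 kcal/mol lower.

In free energy the 4-methoxyphenyl member shows a reaction energy of 29.1 kcal/mol, the (trimethylsilyl)methyl member one of 34.0 kcal/mol; the difference comes to 4.9 kcal/mol, and the lower value belongs to the 4-methoxyphenyl member.

Subtracting the 4-methoxyphenyl member's reaction energy from the (trimethylsilyl)methyl member's gives the energy of a formal exchange: the (trimethylsilyl)methyl member's reaction forwards, the 4-methoxyphenyl member's backwards.

The 4-methoxyphenyl member's reaction energy shifts by -16.2 kcal/mol between electronic energy and free energy; the (trimethylsilyl)methyl member's shifts by -16.4 kcal/mol: the difference goes from +5.1 kcal/mol to +4.9 kcal/mol, a change of 0.2 kcal/mol.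

For 86 pairs from 41 reactions of the class, 0.3 kcal/mol is the median size of a difference's change, 16.4 kcal/mol that of a reaction energy's shift; in eight pairs out of ten the change is 0.7 kcal/mol or less; for the 49 pairs that can be ranked in electronic energy, the ranking in free energy is the same in 44, reversed in none and too close to call in 5; this pair was itself counted.

For one more pair from the class, the difference in electronic energy serves as the estimate in free energy, to within 0.7 kcal/mol eight times out of ten; the ranking is kept in 44 of 49 ranked pairs; one reaction energy alone shifts by 16.4 kcal/mol in the median, at least double the 0.3 kcal/mol of a difference; whether the harmonic treatment is right in itself, these counts do not say.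

Carried over unchanged, this pair's difference would be off by 0.2 kcal/mol, within the 0.7 kcal/mol allowed; and the 4-methoxyphenyl member keeps the lower reaction energy from electronic energy to free energy.

How often such an estimate holds was counted on some computed cases of the class; for further cases it may hold less often.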